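Student: In this reaction, which bonds change between which atoms, and what barrier does the calculation give for the step?

Tutor: Start with the groups on the reacting atoms in the reaction as drawn: `C[N+:9](C)(C)[N-:5][C:4](=[O:7])[c:1]1c(F)c(F)c(F)c(F)c1F>>C[N:9](C)C.Fc1c(F)c(F)[c:1]([N:5]=[C:4]=[O:7])c(F)c1F`. The step drawn here, read from left to right, is a Curtius-type rearrangement of an N-acyl aminimide, the carbon group passing from the acyl carbon to nitrogen as the tertiary amine leaves. In the reactant, N9 bears three methyl groups and a formal positive charge, and its fourth bond goes to N5. N5 bears a formal negative charge and has two neighbours, N9 and C4. C4 is the carbonyl carbon: it is double-bonded to O7 and single-bonded to N5 and to C1. C1 is one carbon of a six-membered ring and bears no fluorine, while each of the other five ring carbons bears one fluorine atom. The two ring carbons on either side of C1 are among those five.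

Now read across to the products. N5-N9 breaks, C1-C4 breaks, and C1-N5 forms. C4-N5 rises to a double bond. One product is trimethylamine, `C[N:9](C)C`, with N9 bonded to its three methyl groups alone. The other is `[O:7]=[C:4]=[N:5][c:1]1c(F)c(F)c(F)c(F)c1F`, an isocyanate: the ring is now bonded through C1 to N5, and N5 is bonded to C4, which also carries O7. Neither product bears a formal charge.

Each barrier stands above the reactant at its lowest located minimum; one level serves throughout, B3LYP-D3(BJ)/def2-SVP, and the energies are electronic; the geometries are those optimised in the gas phase, and a solvent model enters by single-point energies on them. This step's barrier stands at 38.8 kcal/mol in a conductor-like polarizable continuum model of acetonitrile and at 38.5 kcal/mol in the SMD (solvation model based on density) continuum model of acetonitrile: the change of model shifts the barrier by -0.3 kcal/mol. Among the steps counted for the class, 33 in all, the same change of model shifts the barrier by -0.3 kcal/mol in the median, and by -0.4 kcal/mol to -0.1 kcal/mol in eight of ten; this step, itself counted, lies within that span. When a further step of the class is taken up, the estimate of the barrier in the SMD model of acetonitrile is the value in the conductor-like model of acetonitrile less 0.3 kcal/mol; the margin that goes with the estimate is 0.2 kcal/mol, the farthest that the span runs from its median; the margin is on the shift alone, not on how true either model is; more than half of the median shift is margin here (0.2 kcal/mol of 0.3 kcal/mol): the direction carries to a further step, the size much less so. For the step at hand, 38.8 kcal/mol less 0.3 kcal/mol gives 38.5 kcal/mol, the very value computed in the SMD model of acetonitrile, to the tenth; without the 0.3 kcal/mol of the rule the gap is 0.3 kcal/mol.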